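`CC[N:3]=[N+:5]=[N-:6].c1coc([C:9]#[CH:2])n1>>CC[n:3]1[n:5][n:6][c:9](-c2ncco2)[cH:2]1`

`CC[N:3]=[N+:5]=[N-:6].Fc1ccccc1[C:9]#[CH:2]>>CC[n:3]1[n:5][n:6][c:9](-c2ccccc2F)[cH:2]1`

The two reactions drawn here belong to one class: read from left to right, each is a 1,3-dipolar cycloaddition of an azide to an alkyne.

Common to the oxazol-2-yl member and the 2-fluorophenyl member are the azide, ethyl azide, with its ethyl group on N3, its central nitrogen N5 and its terminal nitrogen N6, and the alkyne unit, whose terminal carbon C2 carries a hydrogen and whose inner carbon C9 carries the substituent. Two bonds form in both reactions: N3-C2 and N6-C9. The drawing shows no bond breaking. N3-N5, N5-N6 and C2-C9 remain as links between the same atoms and end up inside a new ring. The one group that is changed stands directly on C9, an atom that gains a bond. In the oxazol-2-yl member it is a five-membered ring of one oxygen, one nitrogen and three carbons, attached through the carbon that lies between its oxygen and its nitrogen. In the 2-fluorophenyl member it is a benzene ring with a fluorine on the carbon next to the point of attachment. Each product is a five-membered triazole ring, with N3, N5, N6, C9 and C2 in that order around it, the ethyl group on N3, a hydrogen on C2 and the changed group on C9.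

The kind of energy and the level stay the same throughout: electronic energy, at B3LYP-D3(BJ)/def2-SVP; both media are asked on one set of geometries, optimised in the gas phase; two barriers that lie 1.0 kcal/mol or less apart count as too close to call; for either member a barrier is the height above the separated molecules. The barriers in the gas phase are 13.2 kcal/mol for the oxazol-2-yl member and 14.5 kcal/mol for the 2-fluorophenyl member; the gap is 1.3 kcal/mol, and the lower barrier is the oxazol-2-yl member's. In a conductor-like polarizable continuum model of toluene the calculation gives 13.6 kcal/mol for the oxazol-2-yl member and 15.2 kcal/mol for the 2-fluorophenyl member: the two lie 1.6 kcal/mol apart, and the oxazol-2-yl member has the lower barrier. The change from the gas phase to the conductor-like model of toluene moves the oxazol-2-yl member's barrier by +0.4 kcal/mol and the 2-fluorophenyl member's by +0.7 kcal/mol: the gap (the 2-fluorophenyl member's barrier less the oxazol-2-yl member's) goes from +1.3 kcal/mol to +1.6 kcal/mol and so moves by 0.3 kcal/mol. For the 420 pairs counted in this class, which 327 reactions make up, a barrier's move has a median size of 1.2 kcal/mol, a gap's move one of 0.2 kcal/mol, and eight of ten gaps move by no more than 0.5 kcal/mol; 226 of the pairs have a gap that is called in the gas phase: in the conductor-like model of toluene the order is kept in 201 of these, turned round in none and too close to call in 25; this pair is among those counted. With a further pair of the class in view, the gap in the gas phase stands for the gap in the conductor-like model of toluene, give or take 0.5 kcal/mol in eight cases of ten; against a gap's 0.2 kcal/mol, a barrier's own median move is 1.2 kcal/mol: twice as much or more; these numbers are on the change of medium alone, not on how true the continuum model is. This pair's gap moves by 0.3 kcal/mol, within the 0.5 kcal/mol that eight of ten keep; the oxazol-2-yl member has the lower barrier in the gas phase and in the conductor-like model of toluene alike: the order holds.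

How often such an estimate holds was counted on some computed cases of the class; for further cases it may hold less often.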